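`C[Si](C)(C)[C:3]1=[C:2](Cl)[CH2:6][C:1](=[O:4])[CH2:5]1`

What can be read off before any calculation? The ring as drawn has five atoms: the carbonyl carbon C1, its two methylene neighbours C5 and C6, and the doubly bonded pair C2 and C3. A chlorine sits on C2, which is joined to C6. A trimethylsilyl group sits on C3, which is joined to C5. So the two methylene carbons flanking the carbonyl group have different neighbours, and the two ring bonds to C1 are inequivalent. The step in question is `C[Si](C)(C)[C:3]1=[C:2](Cl)[CH2:6][C:1](=[O:4])[CH2:5]1>>C[Si](C)(C)[C:3]([C:2](Cl)=[CH2:6])=[CH2:5].[C-:1]#[O+:4]`.

The step drawn here, read from left to right, is a cheletropic loss of carbon monoxide from a cyclic ketone to a diene.

Which bonds have to change? C6-C1 and C5-C1 break, and C1 leaves with O4 as carbon monoxide, so C1-O4 becomes the triple bond of that molecule. Four ring carbons stay behind in the diene. C6-C2 rises to a double bond, C3-C5 rises to a double bond, and C2-C3 drops to a single bond. The chlorine stays on C2 and the silyl group stays on C3.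

Three things need settling before any picture of this step can be trusted: what it costs, whether anything lives on the way, and whether the two breaking bonds part in sequence. A forecaster looked at the structures alone and committed itself on each.

The forecaster reasoned that the barrier should be set by the cost of breaking two strong carbon-carbon sigma bonds. It thought that the conjugation of the diene and the stronger carbon-oxygen bond would repay this only in part. On the sequence, the forecaster reasoned that a weakening C5-C1 would spread allylic character over C5, C3 and C2. That would put the chlorine at a terminus, where its lone pairs could delocalize, and would leave the silyl group on the central carbon. The forecaster argued that a weakening C6-C1 would instead waste the chlorine at the central position and offer only weak help from silicon at the terminus. The forecaster therefore expected C5-C1 to lengthen ahead of C6-C1. It also expected a single passage with no intermediate, and it judged that the transition state should be central.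

Now the terms on which the path is told. What follows is electronic energy at B3LYP-D3(BJ)/def2-SVP in the gas phase wherever nothing else is named, with each barrier counted from the minimum at the reactant end of the path. The bond orders are of Wiberg's kind, in the IAO basis.

The two bonds to watch are those from C1 to its methylene neighbours: at 2% of the stretch of the path in which the bonds change the electronic energy at B3LYP-D3(BJ)/def2-SVP in the gas phase is 18.1 kcal/mol above the minimum at the reactant end of the path, with C6-C1 at 1.63 Å (bond order 0.88), C5-C1 at 1.57 Å (0.92).

Does the path pause at an intermediate on its way up? The blind forecast that the path would run in one stage holds: the path runs in one stage.

How high, then, is the one pass that has to be crossed? The climb to the saddle point comes out as a 54.3 kcal/mol barrier in electronic energy above the minimum at the reactant end of the path at B3LYP-D3(BJ)/def2-SVP in the gas phase. Beside it stands a 56.7 kcal/mol barrier in electronic energy above the minimum at the reactant end of the path at ωB97M-V/def2-TZVP//B3LYP-D3(BJ)/def2-SVP in the gas phase. The blind forecast of 48.0 kcal/mol for the barrier in electronic energy above the minimum at the reactant end of the path at B3LYP-D3(BJ)/def2-SVP in the gas phase was 6.3 kcal/mol too low.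

A height alone says nothing about position, so the next thing to ask is where on the path that saddle point stands. The transition state lies at 52% of the stretch of the path in which the bonds change. The blind forecast that the transition state would be central holds: judged by how far the bond changes have come, the transition state is central.

What about the sequence of the two breaking bonds? Each has a point on the path where it has come to the middle of its change, and these are the marks to compare. C6-C1 reaches half of its change at 45% of the stretch of the path in which the bonds change. C5-C1 reaches half of its change at 48% of that stretch. C6-C1 and C5-C1 are about equally far along at the transition state. The blind forecast that C5-C1 would change before C6-C1 along the path stays open: the calculation does not settle it.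

Beyond the saddle point, what is left of the links between the departing carbon and the ring? The place to look is the pair of bonds at C1 once more: at 75% of the stretch of the path in which the bonds change the electronic energy at B3LYP-D3(BJ)/def2-SVP in the gas phase is 47.5 kcal/mol above the minimum at the reactant end of the path, with C6-C1 at 2.42 Å (bond order 0.14), C5-C1 at 2.36 Å (0.16).

The point at 75% of that stretch is not the path's end: its energy stands 18.0 kcal/mol above the minimum at the product end of the path. The whole step costs a 29.5 kcal/mol reaction energy in electronic energy between the minima at the two ends of the path at B3LYP-D3(BJ)/def2-SVP in the gas phase.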